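`C/[CH:3]=[CH:2]/[CH2:9][O:6]/[CH:8]=[CH:4]/C1CC1>>C[C@H:3]([CH:2]=[CH2:9])[C@@H:4](C1CC1)[CH:8]=[O:6]`

`CC(C)C/[CH:4]=[CH:8]/[O:6][CH2:9]/[CH:2]=[CH:3]/C>>CC(C)C[C@H:4]([C@H:3](C)[CH:2]=[CH2:9])[CH:8]=[O:6]`

Each of the two reactions drawn here, read from left to right, is a Claisen-type [3,3]-sigmatropic rearrangement of an allyl vinyl or allyl aryl ether, sulfide or amine.

The single change between the two structures is the group on C4: a cyclopropyl group in the cyclopropyl member, an isobutyl group in the isobutyl member. In the cyclopropyl member, a three-membered carbon ring is joined to C4 through one ring carbon; in the isobutyl member, a methylene carbon links C4 to a carbon bearing two methyl groups. Each reactant is an allyl vinyl ether. O6 carries on one side the allyl part, C9, C2 and C3, with a double bond between C2 and C3 and a methyl group on C3, and on the other side the vinyl part, C8 and C4, with a double bond between C8 and C4. In both members, C4-C3 forms and O6-C9 breaks. C8-O6 rises to a double bond, C9-C2 rises to a double bond, C4-C8 drops to a single bond and C2-C3 drops to a single bond. The varied group sits directly on C4, an atom that gains a bond. Each product is an aldehyde: C8 carries O6 as its carbonyl oxygen and is bonded to C4, which is joined to C3, and C3 bears the methyl group and a vinyl group made of C2 and C9.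

A barrier means, for both members, the height above the reactant at its lowest located minimum; the energies in both media rest on the geometries optimised in the gas phase; the barriers are told in electronic energy, all of them at B3LYP-D3(BJ)/def2-SVP; a gap is called only where it is larger than 1.0 kcal/mol. Each member's transition state is a boat; the chair paths are not compared here. The cyclopropyl member's barrier stands at 28.6 kcal/mol and the isobutyl member's at 30.1 kcal/mol in the gas phase: the two lie 1.5 kcal/mol apart, and the cyclopropyl member has the lower barrier. In a conductor-like polarizable continuum model of acetonitrile the barrier is 26.8 kcal/mol for the cyclopropyl member and 27.9 kcal/mol for the isobutyl member; the gap is 1.1 kcal/mol, and the lower barrier is the cyclopropyl member's. Between the gas phase and the conductor-like model of acetonitrile the two barriers move by -1.8 kcal/mol (the cyclopropyl member) and -2.2 kcal/mol (the isobutyl member); the isobutyl member's barrier less the cyclopropyl member's makes a gap of +1.5 kcal/mol before the change and of +1.1 kcal/mol after, a move of 0.4 kcal/mol. With 1,479 pairs of 1,517 reactions of this class counted, a barrier's move has a median size of 1.3 kcal/mol, a gap's move one of 0.4 kcal/mol, and eight of ten gaps move by no more than 1.0 kcal/mol; counted over the 855 pairs whose gap is called in the gas phase: the same order in the conductor-like model of acetonitrile in 730, the other order in 1, too close to call in 124; this pair is one of those counted. When a further pair of the class is taken up, the gap in the gas phase stands for the gap in the conductor-like model of acetonitrile, give or take 1.0 kcal/mol in eight cases of ten; the barriers themselves move at least twice as far: 1.3 kcal/mol in the median against 0.4 kcal/mol; what is counted is how the change of medium carries through a pair, not the error of the continuum model. Worked on this pair: a move of 0.4 kcal/mol, within the 1.0 kcal/mol that eight of ten keep; the pair's order holds: the cyclopropyl member has the lower barrier in the gas phase and in the conductor-like model of acetonitrile.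

How often such an estimate holds was counted on some computed cases of the class; for further cases it may hold less often.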